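`c1coc([SiH2:1][CH2:3][C:5]#[N:6])c1`

I start with the drawing. Si1 carries two hydrogens, a furan ring bound through the carbon next to its oxygen, and the methylene carbon C3. C3 in turn holds the cyano group, with C5 triple-bonded to N6. N6 is the end atom of that group and bears no substituent.

I write the step down: `c1coc([SiH2:1][CH2:3][C:5]#[N:6])c1>>c1coc([SiH2:1][N:6]=[C:5]=[CH2:3])c1`.

The step drawn here, read from left to right, is a 1,3 shift of silicon from carbon to nitrogen in alpha-silyl nitriles.

I read off the changes. Si1-C3 breaks and Si1-N6 forms. C3-C5 rises to a double bond, and C5-N6 goes from triple to double.

What would one forecast from this alone? The forecaster pictured a bridged saddle point with Si1 shared by C3 and N6. The forecaster argued that silicon could expand its coordination. The forecaster judged the furan ring a spectator that should raise the cost only slightly. The forecaster reasoned that a silicon-nitrogen bond would be stronger than a silicon-carbon bond. It thought the nitrile would give up some triple-bond stabilization, while a carbon-carbon pi bond would be gained. The product should end below the reactant.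

Now I need a convention. The level is ωB97M-V/def2-TZVP//B3LYP-D3(BJ)/def2-SVP in the gas phase, the energies are given in electronic energy and a barrier is counted from the reactant at its lowest located minimum, unless something else is named.

I take the bare electronic energy first. The calculation finds a 49.9 kcal/mol barrier in electronic energy above the reactant at its lowest located minimum at ωB97M-V/def2-TZVP//B3LYP-D3(BJ)/def2-SVP in the gas phase. The blind forecast of 33.0 kcal/mol for the barrier in electronic energy above the reactant at its lowest located minimum at ωB97M-V/def2-TZVP//B3LYP-D3(BJ)/def2-SVP in the gas phase was 16.9 kcal/mol too low.

Next I get a 48.8 kcal/mol barrier in electronic energy with zero-point energy above the reactant at its lowest located minimum at ωB97M-V/def2-TZVP//B3LYP-D3(BJ)/def2-SVP in the gas phase.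

The enthalpy of activation is the heat that must go in, at constant pressure, to bring a mole of reactant to the saddle point. I write down a 48.4 kcal/mol barrier in enthalpy above the reactant at its lowest located minimum at ωB97M-V/def2-TZVP//B3LYP-D3(BJ)/def2-SVP in the gas phase.

Free energy follows, harmonic first. I note a 49.9 kcal/mol barrier in free energy (harmonic, 1 atm) above the reactant at its lowest located minimum at ωB97M-V/def2-TZVP//B3LYP-D3(BJ)/def2-SVP in the gas phase. Changing the standard state gives a 49.9 kcal/mol barrier in free energy (harmonic, 1 M) above the reactant at its lowest located minimum at ωB97M-V/def2-TZVP//B3LYP-D3(BJ)/def2-SVP in the gas phase.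

Now I treat the low modes. That treatment gives a 49.4 kcal/mol barrier in free energy (low modes after Grimme, 1 atm) above the reactant at its lowest located minimum at ωB97M-V/def2-TZVP//B3LYP-D3(BJ)/def2-SVP in the gas phase. With the other standard state I reach a 49.4 kcal/mol barrier in free energy (low modes after Grimme, 1 M) above the reactant at its lowest located minimum at ωB97M-V/def2-TZVP//B3LYP-D3(BJ)/def2-SVP in the gas phase.

Where does the count start? The minimum at the reactant end of the path is a starting point of its own. Counted from there, the calculation has a 49.9 kcal/mol barrier in electronic energy above the minimum at the reactant end of the path at ωB97M-V/def2-TZVP//B3LYP-D3(BJ)/def2-SVP in the gas phase.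

Now I turn to where the step leads. The path has a reaction energy of 9.6 kcal/mol in electronic energy between the minima at the two ends of the path at ωB97M-V/def2-TZVP//B3LYP-D3(BJ)/def2-SVP in the gas phase. I find a reaction energy of 9.7 kcal/mol in electronic energy between the reactant and the product, each at its lowest located minimum at ωB97M-V/def2-TZVP//B3LYP-D3(BJ)/def2-SVP in the gas phase. I also note a reaction energy of 8.4 kcal/mol in electronic energy between the minima at the two ends of the path at B3LYP-D3(BJ)/def2-SVP in the gas phase. The blind forecast of -3.0 kcal/mol for the reaction energy in electronic energy between the reactant and the product, each at its lowest located minimum at ωB97M-V/def2-TZVP//B3LYP-D3(BJ)/def2-SVP in the gas phase was 12.7 kcal/mol too low.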